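`O=C(C(F)(F)F)[C:2]#[N+:4][S-:3].C/[CH:6]=[N:7]/C`

A carbonyl group bearing a trifluoromethyl group sits on C2 of one partner, a methyl group and a hydrogen sit on C6 of the other, and a further methyl group sits on N7: `O=C(C(F)(F)F)[C:2]#[N+:4][S-:3].C/[CH:6]=[N:7]/C>>C[C@@H:6]1[C:2](C(=O)C(F)(F)F)=[N:4][S:3][N:7]1C`. The step drawn here, read from left to right, is a 1,3-dipolar cycloaddition of a nitrile sulfide to an imine. This way round is one of two ways in which these two partners could add; calculation alone does not settle which way such partners take in an experiment.

The nitrile sulfide, `O=C([C:2]#[N+:4][S-:3])C(F)(F)F`, is drawn as a chain of C2, N4 and S3, with a triple bond between C2 and N4, a formal positive charge on N4 and a formal negative charge on S3. The imine, `C/[CH:6]=[N:7]/C`, carries no formal charge, and its reacting unit is the C6-N7 double bond. The product, `C[C@@H:6]1[C:2](C(=O)C(F)(F)F)=[N:4][S:3][N:7]1C`, is one neutral molecule that holds a five-membered ring of C2, N4, S3, N7 and C6. Two bonds form: C2-C6 joins the carbon of the nitrile sulfide to the imine carbon, and S3-N7 joins the sulfur to the imine nitrogen. C2-N4 drops to a double bond, and C6-N7 drops to a single bond. The formal charges on N4 and S3 are absent from the product as drawn. Every atom of both reactants stands in the product. C6 is a stereocentre in the product, drawn in one configuration.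

Energies, geometries and harmonic frequencies alike come from B3LYP-D3(BJ)/def2-SVP, gas phase; each reaction energy is the difference between the separate, relaxed molecules of the two sides: what the product side has, less what the reactant side has; in this class two molecules become one. This step's reaction energy: -34.3 kcal/mol in electronic energy, -30.4 kcal/mol with zero-point energy; the correction is +3.9 kcal/mol. Zero-point energy is what vibrations hold even at absolute zero; one molecule made from two has more vibrations than the two had together. Class aside, over 22,029 computed steps in which two molecules become one, none larger than 28 non-hydrogen atoms, the corrections centre on a median of +4.5 kcal/mol, with four in five between +3.4 kcal/mol and +5.6 kcal/mol; without a class to go by, the estimate is the electronic reaction energy plus 4.5 kcal/mol, give or take 1.1 kcal/mol. That count is mostly of cycloadditions, though, and a whole class of any kind can lie outside its margin. Within the class, over 69 counted steps, the correction has its median at +3.9 kcal/mol; +3.4 kcal/mol to +4.7 kcal/mol holds four of five; this step's own correction lies inside that range. Knowing the class sharpens the estimate: add 3.9 kcal/mol to the electronic reaction energy of a further step to reach the one with zero-point energy, margin 0.8 kcal/mol (how far that range reaches from its median); it is the correction's spread that the margin measures: how accurate the reaction energy is at this level is another matter. For this step the coarser estimate is -29.8 kcal/mol, the computed value -30.4 kcal/mol: 0.6 kcal/mol away, inside the coarser rule's margin of 1.1 kcal/mol. The class's rule on this step: -34.3 kcal/mol plus 3.9 kcal/mol gives -30.4 kcal/mol, which is the computed value to the tenth; here the class's rule comes nearer. B3LYP-D3(BJ)/def2-SVP puts this step's electronic reaction energy too high: on the same geometries ωB97M-V/def2-TZVP gives -45.9 kcal/mol.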